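The ring to watch has six atoms at the saddle point, and they can be picked straight out of the drawn reaction: `C[C:9](=[CH2:3])[O:6][CH2:8]/[CH:4]=[CH:2]/Cc1ccccc1>>C[C:9]([CH2:3][C@@H:2](Cc1ccccc1)[CH:4]=[CH2:8])=[O:6]`. Walk round it from the methylene end: C3, C9, O6, C8, C4, C2, with C2 closing back on C3. On the left, C3 is doubly bonded to C9, which also carries a methyl group and the ether oxygen O6. O6 holds C8, and C4 and C2 are the two alkene carbons of the allyl part, with a benzyl group on C2.

As drawn, from left to right, this step is a Claisen-type [3,3]-sigmatropic rearrangement of an allyl vinyl or allyl aryl ether, sulfide or amine.

As a synthetic chemist, I read the bond changes off the two sides. C3-C2 forms and O6-C8 breaks. C9-O6 rises to a double bond, the ketone of the product. C8-C4 rises to a double bond, the terminal alkene of the product. C3-C9 drops to a single bond, and C4-C2 drops to a single bond.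

The saddle point and the minima on both sides were optimised at B3LYP-D3(BJ)/def2-SVP, and at that saddle point the six atoms lie in a chair. Two practical questions come next. How high is the barrier, and what reaction energy goes with it? And how far does each number differ from level to level?

Unless the sentence names something else, read every energy as electronic energy at B3LYP-D3(BJ)/def2-SVP in the gas phase and every barrier as measured from the reactant at its lowest located minimum. For the optimised structures, the calculation has a barrier that comes to 26.6 kcal/mol in electronic energy above the reactant at its lowest located minimum at B3LYP-D3(BJ)/def2-SVP in the gas phase. Across the whole step stands a -18.8 kcal/mol reaction energy in electronic energy between the reactant and the product, each at its lowest located minimum at B3LYP-D3(BJ)/def2-SVP in the gas phase.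

Every other level here is a single point on those optimised structures. The next one keeps the basis set of the optimisation and changes the method. Here the step shows a barrier that comes to 33.1 kcal/mol in electronic energy above the reactant at its lowest located minimum at ωB97X-D/def2-SVP//B3LYP-D3(BJ)/def2-SVP in the gas phase, and beside it stands a -20.6 kcal/mol reaction energy in electronic energy between the reactant and the product, each at its lowest located minimum at ωB97X-D/def2-SVP//B3LYP-D3(BJ)/def2-SVP in the gas phase. Set against B3LYP-D3(BJ)/def2-SVP, ωB97X-D/def2-SVP//B3LYP-D3(BJ)/def2-SVP raises the barrier, counted from the reactant at its lowest located minimum, by 6.5 kcal/mol; both barriers are in electronic energy in the gas phase.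

Now the method stays and the basis set changes. The step now has a barrier that comes to 31.1 kcal/mol in electronic energy above the reactant at its lowest located minimum at ωB97X-D/6-311+G(d,p)//B3LYP-D3(BJ)/def2-SVP in the gas phase, paired with a -21.0 kcal/mol reaction energy in electronic energy between the reactant and the product, each at its lowest located minimum at ωB97X-D/6-311+G(d,p)//B3LYP-D3(BJ)/def2-SVP in the gas phase. Set against B3LYP-D3(BJ)/def2-SVP, ωB97X-D/6-311+G(d,p)//B3LYP-D3(BJ)/def2-SVP raises the barrier, counted from the reactant at its lowest located minimum, by 4.5 kcal/mol; both barriers are in electronic energy in the gas phase.

The last single point brings another method and a third basis set. This one assigns the step a barrier that comes to 32.1 kcal/mol in electronic energy above the reactant at its lowest located minimum at ωB97M-V/def2-TZVP//B3LYP-D3(BJ)/def2-SVP in the gas phase, together with a -19.3 kcal/mol reaction energy in electronic energy between the reactant and the product, each at its lowest located minimum at ωB97M-V/def2-TZVP//B3LYP-D3(BJ)/def2-SVP in the gas phase. Set against B3LYP-D3(BJ)/def2-SVP, ωB97M-V/def2-TZVP//B3LYP-D3(BJ)/def2-SVP raises the barrier, counted from the reactant at its lowest located minimum, by 5.5 kcal/mol; both barriers are in electronic energy in the gas phase.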